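I start with the drawing. The azide is `N#CC[N:2]=[N+:4]=[N-:8]`. N2 carries the cyanomethyl group, with the cyano group one methylene away from it. N4 is the central nitrogen. N8 is the free terminal nitrogen. The other partner is `CO[C:7]1=[CH:1]CCC1=O`. I count a five-membered ring with one ketone. C7 bears the methoxy group and is bonded to the carbonyl carbon. C1 carries one hydrogen and is bonded to a ring methylene. C7 and C1 share the double bond. The azide has two ends and the alkene has two carbons, so two pairings exist.

Path 1 pairs them like this: `N#CC[N:2]=[N+:4]=[N-:8].CO[C:7]1=[CH:1]CCC1=O>>CO[C@:7]12C(=O)CC[C@H:1]1[N:8]=[N:4][N:2]2CC#N`. Here N2-C7 forms and N8-C1 forms. Path 2 swaps the ends: `N#CC[N:2]=[N+:4]=[N-:8].CO[C:7]1=[CH:1]CCC1=O>>CO[C@@:7]12C(=O)CC[C@@H:1]1[N:2](CC#N)[N:4]=[N:8]2`. Here N2-C1 forms and N8-C7 forms. I commit to that map. Each product has two five-membered rings sharing C1 and C7. In each product C7-C1 drops to a single bond. N2-N4 drops to a single bond too. So the paths part on one question: which nitrogen ends up on the methoxy carbon?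

The forecaster reasoned that the substituents would support one sense of charge separation over the other. It mistook N8 for the nucleophilic end, which in an azide is the substituted nitrogen, N2. The carbonyl should make C1 the electrophilic carbon. The methoxy oxygen should support partial positive character on C7. On path 1 the forecaster argued, from that view of N8, that both groups would cooperate. On path 2 the polarity should be inverted. The forecaster reasoned that the negative charge would then sit next to the methoxy oxygen. The forecaster expected that path 1 would have the lower barrier. A size for the gap was guessed as well.

Here the level is ωB97M-V/def2-TZVP//B3LYP-D3(BJ)/def2-SVP in the gas phase, energies are told in electronic energy and a barrier is measured from the separated molecules, save where something else is named. As to the two barriers, the blind forecast that path 1 would have the lower barrier holds: the barrier in electronic energy above the separated molecules at ωB97M-V/def2-TZVP//B3LYP-D3(BJ)/def2-SVP in the gas phase on path 1, 17.5 kcal/mol, is lower than that on path 2, 20.7 kcal/mol. The blind forecast of 3.0 kcal/mol for the gap by which path 1 would lie below the other, both barriers taken in electronic energy above the separated molecules at ωB97M-V/def2-TZVP//B3LYP-D3(BJ)/def2-SVP in the gas phase, came out 0.2 kcal/mol too small, which counts as a hit.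

Now I set the two paths side by side. The barrier in electronic energy above the separated molecules at ωB97M-V/def2-TZVP//B3LYP-D3(BJ)/def2-SVP in the gas phase of path 2 lies 3.2 kcal/mol above that of path 1. Path 1 is favoured over path 2, of the paths computed. I check the barriers again, and the barrier in electronic energy above the separated molecules at B3LYP-D3(BJ)/def2-SVP in the gas phase on path 2, 12.3 kcal/mol, is higher than that on path 1, 10.2 kcal/mol. On the product side, the reaction energy in electronic energy between the separate, relaxed molecules of the two sides at ωB97M-V/def2-TZVP//B3LYP-D3(BJ)/def2-SVP in the gas phase on path 1, -29.2 kcal/mol, is lower than that on path 2, -26.4 kcal/mol.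

Next I open up the transition states. Each has a ring of five reacting atoms. Bond orders are Wiberg bond orders in the IAO basis and charges are IAO charges, at B3LYP-D3(BJ)/def2-SVP. The transition state is early in both paths. The two paths are about the same in the mean share of their change in bond order that the two forming bonds have made and the charge on N8, all at the transition state. I spend the rest on what differs.

I want the balance between the two forming bonds. The synchronicity at the transition state of path 1, 0.70, is smaller than that at the transition state of path 2, 0.81. On path 1 I can place the two forming bonds against each other: N8-C1 is further along than N2-C7 at the transition state of path 1.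

Now the ring carbons. Path 1 carries 0.19 e on C7 at the transition state of path 1 and -0.17 e on C1. Path 2 carries 0.13 e on C7 at the transition state of path 2 and -0.09 e on C1. By these charges, the guess that this path would invert the polarity and put the negative charge next to the methoxy oxygen does not hold.

That leaves the nitrogen with the cyanomethyl group. The charge on N2 at the transition state of path 1, -0.24 e, is more negative than that at the transition state of path 2, -0.20 e. Does the barrier go along with the charge on N2?

In this pair the lower barrier in electronic energy above the separated molecules at ωB97M-V/def2-TZVP//B3LYP-D3(BJ)/def2-SVP in the gas phase goes with the more negative charge on N2 at the transition state.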